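The step is drawn as `CC(=O)O/[C:5](=[CH:7]\COC[CH:8]=[CH2:6])[CH:2]=[CH2:3]>>CC(=O)O[C:5]1=[CH:2][CH2:3][CH2:6][C@@H:8]2COC[C@H:7]21`. C5 carries the acetyl ester group through its oxygen and has two neighbours: C2, double-bonded to the terminal C3, and C7, joined to it by a second double bond. C7 holds a methylene group that leads through an ether oxygen and another methylene group to C8, and C8 is double-bonded to the terminal C6.

Which bonds change as drawn? Two bonds form, C7-C8 and C3-C6. C5-C2 rises to a double bond, while C7-C5, C2-C3 and C8-C6 each drop to a single bond. The product has a six-membered carbon ring fused to a five-membered ring that holds the ether oxygen. At the saddle point the ring fusion is trans.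

As drawn, from left to right, this step is an intramolecular Diels-Alder reaction.

How high is the barrier to this step? Energies are given in electronic energy at ωB97M-V/def2-TZVP//B3LYP-D3(BJ)/def2-SVP in the gas phase and a barrier is counted from the reactant at its lowest located minimum, unless something else is named. The calculation gives a 27.3 kcal/mol barrier above the reactant at its lowest located minimum, in electronic energy at ωB97M-V/def2-TZVP//B3LYP-D3(BJ)/def2-SVP in the gas phase.

What does each further kind of energy give? With zero-point energy included, the step has a 27.6 kcal/mol barrier above the reactant at its lowest located minimum, in electronic energy with zero-point energy at ωB97M-V/def2-TZVP//B3LYP-D3(BJ)/def2-SVP in the gas phase. The next kind is enthalpy, with a 26.5 kcal/mol barrier above the reactant at its lowest located minimum, in enthalpy at ωB97M-V/def2-TZVP//B3LYP-D3(BJ)/def2-SVP in the gas phase. Free energy comes next, with a 29.5 kcal/mol barrier above the reactant at its lowest located minimum, in free energy (harmonic, 1 atm) at ωB97M-V/def2-TZVP//B3LYP-D3(BJ)/def2-SVP in the gas phase. Going from electronic energy to free energy (harmonic, 1 atm) at B3LYP-D3(BJ)/def2-SVP in the gas phase raises the barrier, counted from the reactant at its lowest located minimum, by 2.2 kcal/mol.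

What do the low modes do to that figure? The treatment after Grimme gives each vibration an entropy between that of a harmonic oscillator and that of a free rotor, closer to the rotor the softer the vibration, and it keeps zero-point energy and enthalpy harmonic. Treated this way, the step has a 29.0 kcal/mol barrier above the reactant at its lowest located minimum, in free energy (low modes after Grimme, 1 atm) at ωB97M-V/def2-TZVP//B3LYP-D3(BJ)/def2-SVP in the gas phase.

And the standard state? The harmonic treatment, taken at the other standard state, yields a 29.5 kcal/mol barrier above the reactant at its lowest located minimum, in free energy (harmonic, 1 M) at ωB97M-V/def2-TZVP//B3LYP-D3(BJ)/def2-SVP in the gas phase. The treatment after Grimme, at that same standard state, yields a 29.0 kcal/mol barrier above the reactant at its lowest located minimum, in free energy (low modes after Grimme, 1 M) at ωB97M-V/def2-TZVP//B3LYP-D3(BJ)/def2-SVP in the gas phase.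

From where is the barrier counted? The reactant is a single molecule, so the count so far starts at that molecule at its lowest located minimum. The minimum at the reactant end of the path is a starting point of its own, and from it the step has a 24.7 kcal/mol barrier above the minimum at the reactant end of the path, in electronic energy at ωB97M-V/def2-TZVP//B3LYP-D3(BJ)/def2-SVP in the gas phase.

Where does the step lead? The path ends at `CC(=O)OC1=CCC[C@@H]2COC[C@@H]12`. The step has a reaction energy of -38.7 kcal/mol between the minima at the two ends of the path, in electronic energy at ωB97M-V/def2-TZVP//B3LYP-D3(BJ)/def2-SVP in the gas phase. It also has a reaction energy of -34.5 kcal/mol between the minima at the two ends of the path, in electronic energy at B3LYP-D3(BJ)/def2-SVP in the gas phase.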